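Picture a forecaster with a drawing and nothing else: the structures, the bonds that change, the level, the medium and the question. Every energy and every length from the calculation was hidden from view.

Here is the drawing: `[C@@](OCC(F)(F)F)(c1csc2cc(ccc2c1=O)OC)([NH+:1]1CCCC1)[O-:9].[c:2]1(cccc[nH:7]1)=[O:8]>>C(F)(F)(F)CO[C@@](c1csc2c(c1=O)ccc(c2)OC)([N:1]1CCCC1)[OH:9].c1c[n:7][c:2](cc1)[OH:8]`

What happens here is a proton relay through 2-pyridone that turns a zwitterionic tetrahedral adduct into the neutral one.

Reading the left side, one carbon carries O9, N1 and a trifluoroethoxy group. O9 has a formal negative charge. N1 has a formal positive charge, bears H1 and sits in a five-membered ring. In the second molecule, the pyridone, N7 bears H7 and C2 bears O8. On the right side, O9 carries the former H7, O8 carries the former H1, and both charges are gone. So two bonds form, O9-H7 and H1-O8, and two break, N1-H1 and N7-H7.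

The forecaster reasoned that charge separation across neighbouring atoms would be very costly in the gas phase. Neutralising it should therefore release a great deal of energy. The forecaster reasoned that O9 would be by far the strongest base present. The two molecules were expected to lie in a tight cyclic arrangement, with little stopping either proton from moving. The forecaster judged that the driving force should outweigh the cost of that arrangement and the loss of the pyridone's amide-like stabilisation. From this the forecaster inferred a figure for the barrier.

The forecaster pictured H7 going over to O9 first. That should give O8 pyridonate character and make it basic enough to pull H1 from N1. The forecaster argued that a strongly downhill step should leave H1 nearer to N1 than to O8 at the saddle point. The N1-H1 bond should be clearly stretched there. The forecaster guessed one length for N1-H1 and one for H1-O8.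

Now the calculation. On the energies, counting starts at the minimum at the start of the path, with gas-phase electronic energy; at the start of the path the molecules lie together as one complex.

Both energies and geometries stem from OrbMol v2, a neural network potential.

The step as drawn has a reaction energy that comes to 0.0 kcal/mol between the two end minima, the products staying together as one complex. At this level and between these minima, that falls short of the large release of energy that the forecaster expected. The climb comes out as an 8.7 kcal/mol barrier, and the blind forecast of 2.5 kcal/mol for the barrier lies 6.2 kcal/mol under the calculated value. The barrier counts from one arrangement and conformer of the partners, and a lower one may exist.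

Take the proton H7, which moves from N7 to O9. Its old bond shows N7-H7 at 1.04 Å at the start of the path, and its new one shows O9-H7 at 0.99 Å at the product end. Between these two pictures stand N7-H7 measuring 1.29 Å at the saddle and O9-H7 measuring 1.19 Å in the transition structure.

A second measure helps with the same picture. GFN2-xTB supplied the bond orders, of Wiberg's kind. Around H7 the bonds carry an N7-H7 bond order of 0.42 at the saddle and an O9-H7 bond order of 0.44. The pyridone ring has an O8-C2 bond order of 1.33. Around H1 the bonds carry an N1-H1 bond order of 0.48 and an H1-O8 bond order of 0.39.

Next comes the proton H1 and its lengths. Its old bond shows an N1-H1 distance of 1.04 Å at the reactant end. The calculation then has an N1-H1 distance of 1.24 Å at the saddle point, and the forecast of 1.17 Å for N1-H1 is 0.07 Å shorter than the calculated value. Its new bond shows H1-O8 of length 0.99 Å at the product end. On the pyridone side the saddle structure has an H1-O8 length of 1.27 Å at the saddle, and the guess of 1.38 Å for H1-O8 is 0.11 Å longer than the calculated value. The potential aims to copy ωB97M-V/def2-TZVPD. A shift fitted to DFT on similar steps lowered the energy of the saddle point by three tenths of a kcal/mol. Electronic energies hold no zero-point energy, and a hydrogen moves in this step.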